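Look at what sits on the reacting atoms in `[CH:4]#[N+:6][NH-:5].c1coc([C:3]#[CH:2])c1>>c1coc(-[c:3]2[nH:5][n:6][cH:4][cH:2]2)c1`. On the left stands a small three-atom partner, `[CH:4]#[N+:6][NH-:5]`. Its carbon, C4, carries one hydrogen and is triple-bonded to N6, the nitrogen with the formal plus charge. N5 hangs on N6 and carries a hydrogen and the formal minus charge, so the two ends of this partner are C4 and N5, with N6 in the middle. The other partner, `c1coc([C:3]#[CH:2])c1`, is a terminal alkyne: C2 carries a hydrogen and nothing else, and C3 carries the furan ring, attached at the ring carbon next to the ring oxygen. On the right, `c1coc(-[c:3]2[nH:5][n:6][cH:4][cH:2]2)c1` shows how the two partners join. Two bonds form, C4-C2 and N5-C3. That puts the furan ring on C3, right beside N5 with its hydrogen, and leaves C2 and C4, each with its hydrogen, next to each other, with N6 between C4 and N5. The new ring has five atoms, two of them nitrogens. C4-N6 and C2-C3 are triple bonds on the left and ring bonds on the right.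

The step drawn here, read from left to right, is a 1,3-dipolar cycloaddition of a nitrile imine to an alkyne.

So much for the drawing; the rest has to come from the calculation. Throughout, unless something else is named, barriers are counted from the complex of the two partners and given in electronic energy, in the gas phase, at B3LYP-D3(BJ)/def2-SVP. Also, charges are IAO charges and bond orders are Wiberg bond orders in the IAO basis. The path has a single stage.

The atoms to watch are C4 with C2, and N5 with C3. The point at 1% of the stretch of the path in which the bonds change has an electronic energy at B3LYP-D3(BJ)/def2-SVP in the gas phase of 8.1 kcal/mol above the complex of the two partners, with 2.63 Å for C4-C2 (bond order 0.08), 2.64 Å for N5-C3 (0.06).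

Where on the path does the transition state lie? The transition state is reached at 21% of the stretch of the path in which the bonds change. How high is that point? The calculation finds an 11.1 kcal/mol barrier in electronic energy above the complex of the two partners at B3LYP-D3(BJ)/def2-SVP in the gas phase. Beside it stands an 11.9 kcal/mol barrier in electronic energy above the complex of the two partners at ωB97M-V/def2-TZVP//B3LYP-D3(BJ)/def2-SVP in the gas phase.

How far have the two forming bonds come at the transition state? The two forming bonds have made 15% of their change in bond order at the transition state, on average: by that measure (under 40% early, over 60% late) it is early; where it lies on the way, in per cent of the stretch, is another measure.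

Now back to C4 with C2 and N5 with C3. The point at 51% of the stretch of the path in which the bonds change has an electronic energy at B3LYP-D3(BJ)/def2-SVP in the gas phase of 9.4 kcal/mol below the complex of the two partners, with 1.88 Å for C4-C2 (bond order 0.76), 2.15 Å for N5-C3 (0.55). The point at 51% of that stretch is not the path's end: its energy stands 96.6 kcal/mol above the minimum at the product end of the path. The whole step comes out with a reaction energy that comes to -106.0 kcal/mol in electronic energy between the minima at the two ends of the path at B3LYP-D3(BJ)/def2-SVP in the gas phase.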